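`CC[C:6]#[N+:9][CH2-:4].N#CC[N:1]=[CH2:2]`

The single change between the two reactions is the group on C6: an ethyl group in `CC[C:6]#[N+:9][CH2-:4]` and a hydrogen in `[CH:6]#[N+:9][CH2-:4]`. Everything else is identical, and both molecules meet the same partner, `N#CC[N:1]=[CH2:2]`, which carries a cyanomethyl group on N1 and a methylene end at C2. The two reactions as drawn are `CC[C:6]#[N+:9][CH2-:4].N#CC[N:1]=[CH2:2]>>CC[C:6]1=[N:9][CH2:4][N:1](CC#N)[CH2:2]1` and `[CH:6]#[N+:9][CH2-:4].N#CC[N:1]=[CH2:2]>>N#CC[N:1]1[CH2:4][N:9]=[CH:6][CH2:2]1`. The two new bonds are C6-C2 and C4-N1, and C2-N1 drops to a single bond and C6-N9 to a double bond in the same step. The product of each reaction holds a five-membered ring. The varied group stands on C6, an atom that gains a bond in the step. C4, an atom of the other new bond, is reached from C6 through N9.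

What does replacing the hydrogen with the ethyl group do to the barrier? Does the bond formed at C6 respond in a way that C4-N1 does not? And where does each step end?

The barrier needs an energy convention: what follows is electronic energy at ωB97M-V/def2-TZVP on geometries from B3LYP-D3(BJ)/def2-SVP in the gas phase wherever nothing else is named, with each barrier counted from the separated molecules. In the calculation, going from the hydrogen member to the ethyl member lowers the barrier in electronic energy above the separated molecules at ωB97M-V/def2-TZVP//B3LYP-D3(BJ)/def2-SVP in the gas phase by 2.5 kcal/mol, from 3.0 kcal/mol to 0.5 kcal/mol.

The transition states come next, beginning at the substituted carbon. How much of its change in bond order has C6-C2 made in each member? How much has C4-N1 made at the other end of the forming ring, and how evenly do the two bonds change? For these questions, the bond orders are of Wiberg's kind, in the IAO basis, at B3LYP-D3(BJ)/def2-SVP. On the position of the saddle point, the transition state is early in both members. Set side by side, the two members are about the same in the mean share of their change in bond order that the two forming bonds have made, the share of its change in bond order that C6-C2 has made, the share of its change in bond order that C4-N1 has made and the synchronicity, all at the transition state.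

The remaining questions concern the end of the path, at the closed rings of `CCC1=NCN(CC#N)C1` and `N#CCN1CC=NC1`. For these two products, the reaction energy in electronic energy between the separate, relaxed molecules of the two sides at ωB97M-V/def2-TZVP//B3LYP-D3(BJ)/def2-SVP in the gas phase for the hydrogen member, -68.6 kcal/mol, is higher than that for the ethyl member, -71.3 kcal/mol. One further comparison of the two barriers remains: the barrier in electronic energy above the separated molecules at B3LYP-D3(BJ)/def2-SVP in the gas phase for the hydrogen member, 0.2 kcal/mol, is higher than that for the ethyl member, -2.7 kcal/mol.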